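Start with nothing but the drawing: `C[C:5](=[CH2:6])[CH-:4][N+:3](c1ccncc1)=[CH2:7]>>C[C:5]1=[CH:4][N:3](c2ccncc2)[CH2:7][CH2:6]1`. N3 carries a pyridine ring and a formal positive charge, and it is double-bonded to the methylene end C7. Next to N3 stands C4, with one hydrogen and a formal negative charge. C4 is joined to C5, which bears a methyl group and is double-bonded to a second methylene end, C6. The two carbons that must meet, C6 and C7, carry only hydrogens; the groups stand on their neighbours, the methyl group on C5 and the pyridine ring on N3. The new bond is C6-C7. The product holds a five-membered ring with the nitrogen in it. As drawn, C4-C5 rises to a double bond, while N3-C7 and C5-C6 each drop to a single bond.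

The step drawn here, read from left to right, is a 1,5-electrocyclisation of a C-vinyl azomethine ylide.

What has to be known before anyone quotes a barrier for this closure? The level, for a start, since a drawing carries no energy. The saddle point and the minima on both sides were optimised at B3LYP-D3(BJ)/def2-SVP, and each other level in this account is a single point on those geometries. The setting, unless another is named: electronic energy, B3LYP-D3(BJ)/def2-SVP, the gas phase, with a barrier measured from the reactant at its lowest located minimum. How far does the barrier differ from level to level? And how far does the reaction energy differ?

Take the levels one at a time, by name. What happens at B3LYP/6-31G(d)? From B3LYP-D3(BJ)/def2-SVP to B3LYP/6-31G(d)//B3LYP-D3(BJ)/def2-SVP the barrier, counted from the reactant at its lowest located minimum, moves by 0.4 kcal/mol: the two values count as about the same; both barriers are in electronic energy in the gas phase. A sceptic asks next about a level with another name, M06-2X/6-311+G(d,p). From B3LYP-D3(BJ)/def2-SVP to M06-2X/6-311+G(d,p)//B3LYP-D3(BJ)/def2-SVP the barrier, counted from the reactant at its lowest located minimum, moves by 0.8 kcal/mol: the two values count as about the same; both barriers are in electronic energy in the gas phase. And what of M06-2X/def2-TZVP, the last single point? From B3LYP-D3(BJ)/def2-SVP to M06-2X/def2-TZVP//B3LYP-D3(BJ)/def2-SVP the barrier, counted from the reactant at its lowest located minimum, rises by 1.2 kcal/mol; both barriers are in electronic energy in the gas phase.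

A shift leaves the height itself unstated, so which heights lie behind these shifts? The level of the geometries has a 7.4 kcal/mol barrier at B3LYP-D3(BJ)/def2-SVP in the gas phase, in electronic energy, above the reactant at its lowest located minimum. Next stands a 7.0 kcal/mol barrier at B3LYP/6-31G(d)//B3LYP-D3(BJ)/def2-SVP in the gas phase, in electronic energy, above the reactant at its lowest located minimum. The calculation then arrives at an 8.2 kcal/mol barrier at M06-2X/6-311+G(d,p)//B3LYP-D3(BJ)/def2-SVP in the gas phase, in electronic energy, above the reactant at its lowest located minimum. The last single point gives an 8.6 kcal/mol barrier at M06-2X/def2-TZVP//B3LYP-D3(BJ)/def2-SVP in the gas phase, in electronic energy, above the reactant at its lowest located minimum.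

Now the other end of the path: where does the product lie relative to the reactant? This too has to be checked level by level. The level of the geometries has a reaction energy of -49.7 kcal/mol at B3LYP-D3(BJ)/def2-SVP in the gas phase, in electronic energy, between the reactant and the product, each at its lowest located minimum. In the same order of levels, next stands a reaction energy of -51.1 kcal/mol at B3LYP/6-31G(d)//B3LYP-D3(BJ)/def2-SVP in the gas phase, in electronic energy, between the reactant and the product, each at its lowest located minimum. Then comes a reaction energy of -51.9 kcal/mol at M06-2X/6-311+G(d,p)//B3LYP-D3(BJ)/def2-SVP in the gas phase, in electronic energy, between the reactant and the product, each at its lowest located minimum. The last single point gives a reaction energy of -51.6 kcal/mol at M06-2X/def2-TZVP//B3LYP-D3(BJ)/def2-SVP in the gas phase, in electronic energy, between the reactant and the product, each at its lowest located minimum.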